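`O=c1o[cH:5][cH:9][cH:3][c:7]1F.[CH:4]#[CH:8]>>O=C1O[C@H:5]2[CH:9]=[CH:3][C@:7]1(F)[CH:4]=[CH:8]2`

`O=c1o[cH:5][cH:9][cH:3][c:7]1F.C1CC1[C:8]#[CH:4]>>O=C1O[C@@H:5]2[CH:9]=[CH:3][C@@:7]1(F)[CH:4]=[C:8]2C1CC1`

The two reactions shown share their class: either one, taken from left to right as drawn, is a Diels-Alder reaction of a 2-pyrone with an alkyne.

The one change between the two reactions is the group on C8: a hydrogen in the hydrogen member, a cyclopropyl group in the cyclopropyl member. On the left of each stand two molecules: the same fluorinated pyrone, a six-membered ring holding a ring oxygen, a carbonyl carbon and fluorine on C7, and an alkyne whose triple bond joins C4 and C8. On the right of each stands one bicyclic lactone, in which C5 and C7 are the bridgeheads, linked by three two-atom bridges: C9 and C3, C4 and C8, and the ring oxygen with the carbonyl carbon. The right-hand side has two bonds that the left-hand side lacks: C7-C4 and C5-C8 are new bonds. No bond between two atoms is gone. C3-C9 rises to a double bond, C7-C3 and C9-C5 drop to a single bond, and C4-C8, triple on the left, is a double bond on the right. The changed group stands on C8 on both sides: on the left at one end of the triple bond, on the right on an atom of the new bond C5-C8 and of the double bond C4-C8.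

Right-hand side less left-hand side, taken between the separate, relaxed molecules of the two sides: that is either member's reaction energy; reactants and products keep the structures optimised at B3LYP-D3(BJ)/def2-SVP, at whichever level their energy is computed; lower means more negative or less positive, and a lower member is named only where the two differ by more than 1.0 kcal/mol; the four reaction energies are electronic energies, computed for the gas phase.

The hydrogen member's reaction energy at B3LYP/def2-SVP amounts to -32.7 kcal/mol, the cyclopropyl member's to -29.4 kcal/mol, so that the hydrogen member lies 3.3 kcal/mol lower.

For the reaction energy at B3LYP-D3(BJ)/def2-SVP the calculation returns -38.7 kcal/mol for the hydrogen member and -37.9 kcal/mol for the cyclopropyl member; neither is named as the lower, since 0.8 kcal/mol is too close to call.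

On paper, the cyclopropyl member's reaction forwards and the hydrogen member's backwards add up to an exchange, whose energy is the cyclopropyl member's reaction energy less the hydrogen member's.

Between B3LYP/def2-SVP and B3LYP-D3(BJ)/def2-SVP the shifts in reaction energy are -6.0 kcal/mol for the hydrogen member, -8.5 kcal/mol for the cyclopropyl member; the difference reads +3.3 kcal/mol at B3LYP/def2-SVP and +0.8 kcal/mol at B3LYP-D3(BJ)/def2-SVP and so changes by 2.5 kcal/mol.

For this class the count runs over 533 pairs, which draw on 315 reactions: one reaction energy shifts by 8.9 kcal/mol and a pair's difference by 1.1 kcal/mol (median sizes); in eight pairs out of ten the difference changes by 2.3 kcal/mol at most; 419 pairs can be ranked at B3LYP/def2-SVP, and at B3LYP-D3(BJ)/def2-SVP the ranking is unchanged in 364, reversed in 4 and lost, as too close, in 51; that count includes this pair.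

In the case of one more pair from this class, the difference at B3LYP/def2-SVP is kept as the estimate at B3LYP-D3(BJ)/def2-SVP, with 2.3 kcal/mol either way covering eight cases out of ten; of the 419 ranked pairs the ranking survives in 364; the 1.1 kcal/mol of a difference compares with 8.9 kcal/mol for a reaction energy on its own: at least double; what is measured is the change of level, not the error of either level.

In this pair the difference changes by 2.5 kcal/mol, outside the rule's 2.3 kcal/mol; at B3LYP/def2-SVP the lower reaction energy belongs to the hydrogen member; at B3LYP-D3(BJ)/def2-SVP the call is too close.

How often such an estimate holds was counted on some computed cases of the class; for further cases it may hold less often.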